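I start with the bonds in `FC(F)(F)/[CH:9]=[CH:8]/[CH:5]=[CH2:1].c1coc(C[CH:7]=[O:6])c1>>FC(F)(F)[C@H:9]1[CH:8]=[CH:5][CH2:1][C@H:7](Cc2ccco2)[O:6]1`. C1-C7 forms. C9-O6 forms. That makes two new bonds, and no bond breaks outright. C7-O6 drops to a single bond. C1-C5 drops to a single bond. C8-C9 drops to a single bond. C5-C8 rises to a double bond. I walk round the new ring in the product: C1, C5, C8, C9, O6, C7, and back to C1. That is six atoms. As drawn, from left to right, this step is a hetero-Diels-Alder reaction of a diene with a heterodienophile. The trifluoromethyl group stays on C9. The furan ring stays on the methylene attached to C7.

Now I put what is open. How high is the saddle point? From where do I count it? How far does the number move when I keep the geometries and change the level? What do the solvent models do to it? Where does the step end?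

I need a convention before any number: unless the sentence names something else, read every energy as electronic energy at ωB97M-V/def2-TZVP on geometries from B3LYP-D3(BJ)/def2-SVP in the gas phase and every barrier as measured from the separated molecules. On that convention the step faces a 25.5 kcal/mol barrier in electronic energy above the separated molecules at ωB97M-V/def2-TZVP//B3LYP-D3(BJ)/def2-SVP in the gas phase.

The separated molecules are one starting point. The two partners also form a complex, and that minimum is a second one. The same saddle point carries a 29.0 kcal/mol barrier in electronic energy above the complex of the two partners at ωB97M-V/def2-TZVP//B3LYP-D3(BJ)/def2-SVP in the gas phase. How far apart do the two zeros lie? Counted from the complex of the two partners the barrier in electronic energy at B3LYP-D3(BJ)/def2-SVP in the gas phase is 5.2 kcal/mol higher than counted from the separated molecules. One caution: in a basis of this size each partner borrows the other's basis functions once the two are close, which lowers the complex and the transition state by a few kcal/mol against the separated molecules (basis-set superposition).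

I leave the starting point there and take up the next question. I keep the structures and change the level. The barrier in electronic energy above the separated molecules in the gas phase, always with the saddle point and the minima on both sides as optimised at B3LYP-D3(BJ)/def2-SVP, comes to 19.5 kcal/mol at B3LYP-D3(BJ)/def2-SVP, 18.1 kcal/mol at B3LYP-D3(BJ)/6-31G(d), 24.0 kcal/mol at M06-2X/6-311+G(d,p), 22.8 kcal/mol at ωB97X-D/def2-SVP and 25.5 kcal/mol at ωB97M-V/def2-TZVP. I set each shift against the geometry's own level. From B3LYP-D3(BJ)/def2-SVP to B3LYP-D3(BJ)/6-31G(d)//B3LYP-D3(BJ)/def2-SVP the barrier, counted from the separated molecules, falls by 1.4 kcal/mol; both barriers are in electronic energy in the gas phase. Then, from B3LYP-D3(BJ)/def2-SVP to M06-2X/6-311+G(d,p)//B3LYP-D3(BJ)/def2-SVP the barrier, counted from the separated molecules, rises by 4.5 kcal/mol; both barriers are in electronic energy in the gas phase. And from B3LYP-D3(BJ)/def2-SVP to ωB97X-D/def2-SVP//B3LYP-D3(BJ)/def2-SVP the barrier, counted from the separated molecules, rises by 3.3 kcal/mol; both barriers are in electronic energy in the gas phase.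

Now the solvent shifts, one solvent at a time. Going from the gas phase to a conductor-like polarizable continuum model of toluene at B3LYP-D3(BJ)/def2-SVP, in electronic energy, raises the barrier, counted from the separated molecules, by 1.3 kcal/mol, and going from the gas phase to the SMD (solvation model based on density) continuum model of toluene at B3LYP-D3(BJ)/def2-SVP, in electronic energy, raises the barrier, counted from the separated molecules, by 1.6 kcal/mol. Then the other solvent. Going from the gas phase to a conductor-like polarizable continuum model of acetonitrile at B3LYP-D3(BJ)/def2-SVP, in electronic energy, raises the barrier, counted from the separated molecules, by 2.3 kcal/mol, and going from the gas phase to the SMD (solvation model based on density) continuum model of acetonitrile at B3LYP-D3(BJ)/def2-SVP, in electronic energy, raises the barrier, counted from the separated molecules, by 2.2 kcal/mol.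

Where does the step lead? This step has a reaction energy that comes to -23.7 kcal/mol in electronic energy between the minima at the two ends of the path at B3LYP-D3(BJ)/def2-SVP in the gas phase. The same step has a reaction energy that comes to -26.2 kcal/mol in electronic energy between the minima at the two ends of the path at ωB97M-V/def2-TZVP//B3LYP-D3(BJ)/def2-SVP in the gas phase. The transition state computed for this step is the exo one; the endo one lies lower in energy.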